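The task is to follow the step `Fc1cccc([N:1]=[N+:2]=[N-:4])c1.C[C:7]#[C:6]C(F)F>>C[c:7]1[n:4][n:2][n:1](-c2cccc(F)c2)[c:6]1C(F)F` along its path and to state its barrier, the place of its transition state and its reaction energy.

Two bonds have to be made, N1-C6 and N4-C7, and no connection between two atoms has to be broken as drawn. Both new bonds join a nitrogen of the azide to a carbon of the alkyne. N1 is the azide nitrogen that carries the aryl ring, N2 is the middle nitrogen with the formal positive charge, and N4 is the terminal nitrogen with the formal negative charge. In the alkyne, C6 carries the difluoromethyl group and C7 carries the methyl group. So N1 goes onto the carbon with the difluoromethyl group, and N4 goes onto the carbon with the methyl group. The fluorine stands in the meta position of the aryl ring, counted from N1, and it stays outside the new ring. The connections C6-C7 and N2-N4 are still there in the drawn product, where N1, N2, N4, C6 and C7 all belong to one ring. The new ring in the drawn product has five members. The methyl group and the difluoromethyl group stay on their carbons, and the aryl ring stays on N1.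

As drawn, from left to right, this step is a 1,3-dipolar cycloaddition of an azide to an alkyne.

Bond orders are Wiberg bond orders in the IAO basis. For the energies, what follows is electronic energy at B3LYP-D3(BJ)/def2-SVP in the gas phase, with each barrier counted from the complex of the two partners, wherever nothing else is named.

The pairs to watch along the path are N1 with C6 and N4 with C7. 2% into the stretch of the path in which the bonds change, the electronic energy at B3LYP-D3(BJ)/def2-SVP in the gas phase stands at 14.1 kcal/mol above the complex of the two partners; N1-C6 is 2.48 Å long (bond order 0.07), N4-C7 is 2.50 Å long (0.07).

Where does the transition state lie? The transition state lies at 30% of the stretch of the path in which the bonds change.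

How high is the climb to it? In the calculation the climb comes out as a barrier of 20.8 kcal/mol in electronic energy above the complex of the two partners at B3LYP-D3(BJ)/def2-SVP in the gas phase. Beside that value stands a barrier of 24.7 kcal/mol in electronic energy above the complex of the two partners at ωB97M-V/def2-TZVP//B3LYP-D3(BJ)/def2-SVP in the gas phase.

How far along are the two forming bonds at this saddle point? At the transition state the two forming bonds stand, on average, at 23% of their change in bond order; under 40% counts as early and over 60% as late, so it is early; the per cent of the stretch measures something else, the place on the way. The path has a single stage.

The next look goes to N1-C6 and N4-C7. 50% into the stretch of the path in which the bonds change, the electronic energy at B3LYP-D3(BJ)/def2-SVP in the gas phase stands at 14.0 kcal/mol above the complex of the two partners; N1-C6 is 2.05 Å long (bond order 0.50), N4-C7 is 1.80 Å long (0.67). At 50% of that stretch the path is not yet at its end: the energy there lies 75.3 kcal/mol above the minimum at the product end of the path. The step as a whole has a reaction energy that comes to -61.3 kcal/mol in electronic energy between the minima at the two ends of the path at B3LYP-D3(BJ)/def2-SVP in the gas phase.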